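What does "the barrier" of this step mean, and how high is it?

Good question, and the place to begin is the drawing: `C[CH:5]=[N+:7]=[N-:4].Fc1ccc(C[C:6]#[CH:2])cc1>>C[C@H:5]1[N:7]=[N:4][CH:2]=[C:6]1Cc1ccc(F)cc1`. C5 of the diazo compound carries a methyl group and a hydrogen, and it is bonded to N7, which is bonded to the terminal N4. The other partner is an alkyne. Its terminal carbon C2 holds a hydrogen, while C6 carries a methylene group, and that methylene group leads to a benzene ring with a fluorine on it. C5-C6 forms and N4-C2 forms. The product holds a ring of five atoms.

As drawn, from left to right, this step is a 1,3-dipolar cycloaddition of a diazo compound to an alkyne.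

Before any calculation, what might one say from these structures? The forecaster reasoned that the methyl group on C5 would make the dipole more nucleophilic and would lower the barrier. The forecaster thought that C5 joining the substituted carbon C6 would work against this. The terminal carbon C2 should be the better site for the dipole carbon, and the path as drawn should lie somewhat above the path of the opposite orientation. The forecaster reasoned that the step would trade two pi bonds for two new single bonds. It also expected conjugation between the two ring double bonds of the product to help the energy release.

To put a number on any of this, a convention comes first: here the level is ωB97M-V/def2-TZVP//B3LYP-D3(BJ)/def2-SVP in the gas phase, energies are told in electronic energy and a barrier is measured from the separated molecules, save where something else is named. The calculation gives a 13.4 kcal/mol barrier in electronic energy above the separated molecules at ωB97M-V/def2-TZVP//B3LYP-D3(BJ)/def2-SVP in the gas phase. On that height, the blind forecast of 17.0 kcal/mol for the barrier in electronic energy above the separated molecules at ωB97M-V/def2-TZVP//B3LYP-D3(BJ)/def2-SVP in the gas phase turned out 3.6 kcal/mol too high.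

The second part of your answer is the method applied to the same geometries. With the saddle point and the minima on both sides kept as optimised at B3LYP-D3(BJ)/def2-SVP, the barrier in electronic energy above the separated molecules in the gas phase comes to 9.9 kcal/mol at B3LYP-D3(BJ)/def2-SVP, 16.6 kcal/mol at B3LYP/6-31G(d), 8.3 kcal/mol at B3LYP-D3(BJ)/6-31G(d), 13.3 kcal/mol at ωB97X-D/6-311+G(d,p) and 13.4 kcal/mol at ωB97M-V/def2-TZVP. Each of these values can also be read as a shift from the method that supplied the geometries. In electronic energy in the gas phase, the change from B3LYP-D3(BJ)/def2-SVP to B3LYP/6-31G(d)//B3LYP-D3(BJ)/def2-SVP raises the barrier, counted from the separated molecules, by 6.7 kcal/mol. Next, in electronic energy in the gas phase, the change from B3LYP-D3(BJ)/def2-SVP to B3LYP-D3(BJ)/6-31G(d)//B3LYP-D3(BJ)/def2-SVP lowers the barrier, counted from the separated molecules, by 1.6 kcal/mol. Finally, in electronic energy in the gas phase, the change from B3LYP-D3(BJ)/def2-SVP to ωB97X-D/6-311+G(d,p)//B3LYP-D3(BJ)/def2-SVP raises the barrier, counted from the separated molecules, by 3.4 kcal/mol.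

Where does the step lead once the saddle point is passed? The step shows a reaction energy that comes to -54.2 kcal/mol in electronic energy between the minima at the two ends of the path at ωB97M-V/def2-TZVP//B3LYP-D3(BJ)/def2-SVP in the gas phase. The path has a reaction energy that comes to -50.6 kcal/mol in electronic energy between the minima at the two ends of the path at B3LYP-D3(BJ)/def2-SVP in the gas phase. The step reaches a reaction energy that comes to -60.0 kcal/mol in electronic energy between the separate, relaxed molecules of the two sides at ωB97M-V/def2-TZVP//B3LYP-D3(BJ)/def2-SVP in the gas phase. The blind forecast of -48.0 kcal/mol for the reaction energy in electronic energy between the separate, relaxed molecules of the two sides at ωB97M-V/def2-TZVP//B3LYP-D3(BJ)/def2-SVP in the gas phase turned out 12.0 kcal/mol too high.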